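I start with the drawing. The methylsulfonyl member is `CS(=O)(=O)[C:1]([CH:3]=[CH2:6])=[CH2:4].N#C[C:5](C#N)=[CH2:2]>>CS(=O)(=O)[C:1]1=[CH:3][CH2:6][CH2:2][C:5](C#N)(C#N)[CH2:4]1`. The acetoxy member keeps the same second molecule, `[CH2:2]=[C:5](C#N)C#N`, and its diene is `[CH2:6]=[CH:3][C:1](=[CH2:4])OC(C)=O`. One group differs, and it stands on C1. C1 forms neither new bond. It sits next to C4, and C4 is a reacting atom. C4 bonds to C5, the carbon that carries both cyano groups. C6, the other diene end, bonds to C2. I commit to the bookkeeping: C6-C2 forms, C4-C5 forms, C3-C1 rises to a double bond, the double bonds C1-C4, C3-C6 and C2-C5 drop to single bonds, and the product is a six-membered ring.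

Two questions are open. What does the swap on C1 do to the barrier? And what does it do to C4-C5, the new bond next to that carbon, and to C6-C2, the new bond at the other end?

I take the barrier now. Unless something else is named, an energy here is an electronic energy at ωB97M-V/def2-TZVP on geometries from B3LYP-D3(BJ)/def2-SVP in the gas phase and a barrier is counted from the separated molecules. In the calculation, from the acetoxy member to the methylsulfonyl member the barrier in electronic energy above the separated molecules at ωB97M-V/def2-TZVP//B3LYP-D3(BJ)/def2-SVP in the gas phase goes up by 1.5 kcal/mol, from 12.0 kcal/mol to 13.5 kcal/mol.

Now the two transition states. Bond orders are Wiberg bond orders in the IAO basis, at B3LYP-D3(BJ)/def2-SVP. The group is next to C4, and the bond I ask about now is C4-C5. C4-C5 at the transition state of the methylsulfonyl member, 2.69 Å, is longer than that bond at the transition state of the acetoxy member, 2.63 Å.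

Then C6-C2, set against its partner bond inside each member. C4-C5 at the transition state of the acetoxy member, 2.63 Å, is longer than C6-C2, 2.00 Å. For the other member, C4-C5 at the transition state of the methylsulfonyl member, 2.69 Å, is longer than C6-C2, 2.00 Å.

Which bond has come further in each? At the transition state of the acetoxy member, C6-C2 is further along than C4-C5. At the transition state of the methylsulfonyl member, C4-C5 is less advanced than C6-C2.

I put the two members side by side on the remaining points. The two members are about the same in the C6-C2 distance, the share of its change in bond order that C6-C2 has made and the share of its change in bond order that C4-C5 has made, all at the transition state.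

Where do these saddle points stand on the path? The transition state is early in both members.

Where does the step end? I read off both products. The reaction energy in electronic energy between the separate, relaxed molecules of the two sides at ωB97M-V/def2-TZVP//B3LYP-D3(BJ)/def2-SVP in the gas phase for the acetoxy member, -49.5 kcal/mol, and that for the methylsulfonyl member, -50.3 kcal/mol, are about the same.

One last question: how do the two barriers stand with the method used for the geometries? The barrier in electronic energy above the separated molecules at B3LYP-D3(BJ)/def2-SVP in the gas phase for the acetoxy member, 5.4 kcal/mol, and that for the methylsulfonyl member, 6.2 kcal/mol, are about the same.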